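`O=S(=O)(c1ccccc1)[N:4]=[N+:1]=[N-:5].O=C[CH:3]=[CH2:8]>>O=C[C@H:3]1[N:5]=[N:1][N:4](S(=O)(=O)c2ccccc2)[CH2:8]1`

`Fc1ccc([N:4]=[N+:1]=[N-:5])cc1.O=C[CH:3]=[CH2:8]>>O=C[C@H:3]1[N:5]=[N:1][N:4](c2ccc(F)cc2)[CH2:8]1`

Each of the two reactions drawn here, read from left to right, is a 1,3-dipolar cycloaddition of an azide to an alkene.

Both reactions share one alkene, `[CH2:8]=[CH:3]C=O`, a chain of three carbons in which the terminal methylene carbon C8 is double-bonded to C3, and C3 carries an aldehyde group. Both also share an azide chain of three nitrogens: N4 bears the substituent, N1 is the central atom with a formal positive charge, and N5 is the terminal atom with a formal negative charge. In the phenylsulfonyl member and the 4-fluorophenyl member alike, two bonds form, N4-C8 and N5-C3, and each joins one end of the azide chain to one end of the alkene. No bond is drawn as breaking entirely: N4-N1 drops to a single bond, and C8-C3 drops to a single bond. One group differs, and it sits on N4, an atom that gains a bond. The azide of the phenylsulfonyl member is `[N-:5]=[N+:1]=[N:4]S(=O)(=O)c1ccccc1`, where N4 is bonded to a sulfur that holds two oxygens and a phenyl ring. The azide of the 4-fluorophenyl member is `[N-:5]=[N+:1]=[N:4]c1ccc(F)cc1`, where N4 is bonded directly to a carbon of a benzene ring, with fluorine on the ring carbon opposite. The products are `O=C[C@@H:3]1[CH2:8][N:4](S(=O)(=O)c2ccccc2)[N:1]=[N:5]1` and `O=C[C@@H:3]1[CH2:8][N:4](c2ccc(F)cc2)[N:1]=[N:5]1`, each with a five-membered ring of N4, N1, N5, C3 and C8, and a double bond between N1 and N5.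

One set of geometries, from B3LYP-D3(BJ)/def2-SVP, serves both levels; the kind of energy and the medium stay the same throughout: electronic energy, in the gas phase; both members' barriers are counted from the separated molecules; two barriers that lie 1.0 kcal/mol or less apart count as too close to call.

The phenylsulfonyl member comes to a barrier of 9.0 kcal/mol at B3LYP-D3(BJ)/def2-SVP, the 4-fluorophenyl member to one of 10.7 kcal/mol; the phenylsulfonyl member's is the lower by 1.7 kcal/mol.

At ωB97M-V/def2-TZVP the barrier is 16.9 kcal/mol for the phenylsulfonyl member and 16.6 kcal/mol for the 4-fluorophenyl member: 0.3 kcal/mol apart, and so too close to call.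

The change from B3LYP-D3(BJ)/def2-SVP to ωB97M-V/def2-TZVP moves the phenylsulfonyl member's barrier by +7.9 kcal/mol and the 4-fluorophenyl member's by +5.9 kcal/mol; the 4-fluorophenyl member's barrier less the phenylsulfonyl member's makes a gap of +1.7 kcal/mol before the change and of -0.3 kcal/mol after, a move of 2.0 kcal/mol.

Over 648 counted pairs, made of 640 reactions of this class, a single barrier moves by a median of 6.3 kcal/mol, the gap of a pair by a median of 0.4 kcal/mol, signs left aside; eight of ten gaps stay within 0.8 kcal/mol; the order that is called at B3LYP-D3(BJ)/def2-SVP, in 382 pairs, stands at ωB97M-V/def2-TZVP in 328, is turned round in none and is too close to call in 54; this pair is one of those counted.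

Turning to a further pair of the class, the gap at ωB97M-V/def2-TZVP is estimated as the gap at B3LYP-D3(BJ)/def2-SVP, plus or minus 0.8 kcal/mol in eight cases of ten; the barriers themselves move at least twice as far: 6.3 kcal/mol in the median against 0.4 kcal/mol; how true either level is lies outside these numbers.

Worked on this pair: a move of 2.0 kcal/mol, beyond the allowance of 0.8 kcal/mol; the pair's order, called at B3LYP-D3(BJ)/def2-SVP, comes too close to call at ωB97M-V/def2-TZVP.

How often such an estimate holds was counted on some computed cases of the class; for further cases it may hold less often.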